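`CC(C)(C)[C:5]([CH:6]=[CH2:4])=[CH2:9].O=[N+]([O-])[CH:2]=[CH2:1]`

Two new bonds are required, C4-C1 and C9-C2, and in the drawn structures no bond is broken outright. The diene `CC(C)(C)[C:5]([CH:6]=[CH2:4])=[CH2:9]` carries a tert-butyl group on C5, an inner carbon of its four-carbon chain, whose ends are the methylene carbons C4 and C9. The alkene `O=[N+]([O-])[CH:2]=[CH2:1]` bears the nitro group on C2, while C1 is its unsubstituted methylene end. In the product `CC(C)(C)[C:5]1=[CH:6][CH2:4][CH2:1][C@@H:2]([N+](=O)[O-])[CH2:9]1` the nitro-bearing C2 is joined to C9, the methylene carbon attached to C5, and C1 is joined to C4. Along with the two new bonds, C4-C6 drops to a single bond, C5-C9 drops to a single bond and C1-C2 drops to a single bond, whereas C6-C5 rises to a double bond. The product is a cyclohexene whose one remaining double bond carries the tert-butyl group.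

At the saddle point the reacting atoms form a ring of six atoms, and its shape is endo. This structure, like the minima on both sides of it, was optimised at B3LYP-D3(BJ)/def2-SVP in the gas phase; every other level discussed below is a single point on those optimised structures.

What remains open is a matter of numbers. How high is the barrier at the level of the geometry itself? What do the other two levels give for the same set of structures? And what does each of them give for the reaction energy? As a convention for what follows, energies are given in electronic energy at B3LYP-D3(BJ)/def2-SVP in the gas phase, unless something else is named, and a barrier is counted from the separated molecules.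

For the barrier, with the saddle point and the minima on both sides kept as optimised at B3LYP-D3(BJ)/def2-SVP, the barrier in electronic energy above the separated molecules in the gas phase comes to 2.7 kcal/mol at B3LYP-D3(BJ)/def2-SVP, 8.4 kcal/mol at B3LYP-D3(BJ)/def2-TZVP and 12.4 kcal/mol at ωB97M-V/def2-TZVP.

The reaction energies form a separate set. The level of the geometry yields a -54.7 kcal/mol reaction energy in electronic energy between the separate, relaxed molecules of the two sides at B3LYP-D3(BJ)/def2-SVP in the gas phase. Next in the order of levels comes a -46.9 kcal/mol reaction energy in electronic energy between the separate, relaxed molecules of the two sides at B3LYP-D3(BJ)/def2-TZVP//B3LYP-D3(BJ)/def2-SVP in the gas phase. The third level returns a -54.2 kcal/mol reaction energy in electronic energy between the separate, relaxed molecules of the two sides at ωB97M-V/def2-TZVP//B3LYP-D3(BJ)/def2-SVP in the gas phase.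

There remain the shifts of the barrier against the level of the geometry, taken in the same order. In electronic energy in the gas phase, the change from B3LYP-D3(BJ)/def2-SVP to B3LYP-D3(BJ)/def2-TZVP//B3LYP-D3(BJ)/def2-SVP raises the barrier, counted from the separated molecules, by 5.7 kcal/mol. In electronic energy in the gas phase, the change from B3LYP-D3(BJ)/def2-SVP to ωB97M-V/def2-TZVP//B3LYP-D3(BJ)/def2-SVP raises the barrier, counted from the separated molecules, by 9.7 kcal/mol.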